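The bonds to make and break can be read straight off the drawn reaction: `CC(=O)/[CH:2]=[N+:4](\C)[CH2-:1].C[Se][CH:9]=[CH2:6]>>C[Se][C@@H:9]1[CH2:1][N:4](C)[C@H:2](C(C)=O)[CH2:6]1`. C2-C6 forms and C1-C9 forms, which makes two new carbon-carbon bonds, and nothing has to be broken outright. C6-C9 and C2-N4 drop to single bonds.

Take the partners one at a time. One of them is an azomethine ylide. C1 is a methylene end with a formal negative charge. N4 carries a methyl group and the formal positive charge. C2 is doubly bonded to N4, has one hydrogen and holds the acetyl group. The other partner is a small alkene with a methylseleno group: C9 holds the selenium and C6 is the terminal methylene.

Now pair up the ends. C1 bonds to the selenium-bearing carbon C9, and C2 bonds to the terminal carbon C6. The product is a pyrrolidine, a ring of five atoms with one nitrogen. Walking round it gives N4, C1, C9, C6, C2 and then N4 again. C6 stands between the two substituted carbons C2 and C9, and C1 stands between C9 and N4. The acetyl group stays on C2, the methylseleno group stays on C9 and the methyl group stays on N4. The two formal charges of the ylide are gone in the product, and its nitrogen is a neutral amine. The transition state of this step has the endo shape, with the acetyl carbonyl group s-cis to the reacting C2-N4 double bond.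

No structure was relaxed in a solvent: each number there rests on single points at the gas-phase geometries and is set against the gas phase; energies are electronic, at B3LYP-D3(BJ)/def2-SVP, the barrier counted from the complex of the two partners; 0.5 kcal/mol or less counts as about the same.

The calculation gives this addition a barrier of 4.7 kcal/mol in the gas phase.

The product carries two stereocentres, C2 and C9.

For acetonitrile, the conductor-like model raises the barrier by 1.1 kcal/mol; SMD raises it by 0.8 kcal/mol.

For toluene, the conductor-like model raises the barrier by 0.6 kcal/mol; SMD raises it by 0.4 kcal/mol: the second counts as about the same as in the gas phase.

Between the two solvents in the conductor-like model the barrier differs by 0.5 kcal/mol, which counts as about the same.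

The ring nitrogen N4 keeps its methyl group in the product.

Charges are IAO charges.

The labelled atoms as drawn are the ylide atoms C1, N4 and C2 and the alkene carbons C6 and C9: at them C2-C6 and C1-C9 form, and C6-C9 and C2-N4 drop to single bonds.

Signs aside, the labelled atoms bear 0.13 e less charge at the transition state than at the reactant end of the path.

In every 100 steps computed alike whose labelled atoms bear over 0.10 e less charge, signs aside, at the transition state, acetonitrile in the conductor-like model lowers the barrier in 31, raises it in 33 and leaves it about the same in 36: this step belongs to the 33 with the higher barrier; in SMD acetonitrile raises this step's barrier.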